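A methyl group and a dimethoxymethyl group share one ring carbon of the starting material, and the ring carbon next to it is a methylene: `COC(OC)[C@@:4]1(C)[CH2:1][C:2](=O)[O:5]1>>COC(OC)[C:4](C)=[O:5].O=[C:2]=[CH2:1]`. The step drawn here, read from left to right, is a [2+2] cycloreversion of a beta-lactone to a ketene and a carbonyl compound. The starting material, `COC(OC)[C@@:4]1(C)[CH2:1][C:2](=O)[O:5]1`, is a cyclic ester with a four-membered ring. The ring runs from the methylene carbon C1 to the carbonyl carbon C2, on to the ring oxygen O5, and then to C4, the carbon with the two groups, which is bonded back to C1. Outside the ring, C2 also carries the carbonyl oxygen. The product side has two separate molecules. One is the ketone `COC(OC)[C:4](C)=[O:5]`, with C4 as its carbonyl carbon and O5 as its carbonyl oxygen. The other is ketene, `[CH2:1]=[C:2]=O`, with C1 as its methylene end and C2 as the carbon bonded to oxygen. C1-C4 breaks and O5-C2 breaks. C1-C2 rises to a double bond, and C4-O5 rises to a double bond. Both new double bonds lie between atoms that are neighbours in the ring. C4 has a stereo mark in the drawing of the starting material and none in the ketone.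

All energies are electronic energies in the gas phase; by reaction energy is meant the difference between the separate, relaxed molecules of the two sides; one set of geometries, optimised at B3LYP-D3(BJ)/def2-SVP, serves both levels. At B3LYP-D3(BJ)/def2-SVP this step's reaction energy is 32.9 kcal/mol; at B3LYP-D3(BJ)/def2-TZVP it is 25.7 kcal/mol: the reaction energy shifts by -7.2 kcal/mol. For this class (167 counted steps), the shift has its median at -5.9 kcal/mol; -7.3 kcal/mol to -5.4 kcal/mol holds eight of ten; this step, one of those counted, lies inside that span. As to a further step of the class, take 5.9 kcal/mol off its reaction energy at B3LYP-D3(BJ)/def2-SVP to estimate the one at B3LYP-D3(BJ)/def2-TZVP, with a margin of 1.4 kcal/mol (how far that span reaches from its median); what the margin covers is the shift's spread among the counted steps, not the error of either level. Worked on this step, 32.9 kcal/mol less 5.9 kcal/mol makes 27.0 kcal/mol; the calculation at B3LYP-D3(BJ)/def2-TZVP has 25.7 kcal/mol, 1.3 kcal/mol away, inside the margin. This step's reaction energy is better taken from ωB97M-V/def2-TZVP, which on the same geometries gives +32.9 kcal/mol.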